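Two bonds form and one breaks in `CC(C)[C:7]#[CH:9].C1CO[BH:4]O1>>CC(C)/[CH:7]=[CH:9]/[B:4]1OCCO1`: C9-B4 and C7-H4 form, B4-H4 breaks. C9-C7 is drawn triple on the left and double on the right, and I keep that bond in view. As drawn, from left to right, this step is a hydroboration of an alkyne by a free monomeric borane, boron and hydrogen adding to one side over four centres. I name the two molecules now. Partner A is `[CH:9]#[C:7]C(C)C`, which bears C7 and C9, and partner B is `[BH:4]1OCCO1`, which bears B4 and H4.

I go through the neighbours of each reacting atom. C7 carries the isopropyl group. C9 is the terminal carbon and carries its own hydrogen. B4 carries H4 and two ring oxygens. Partner B is a five-membered ring of boron, two oxygens and two carbons. B4 ends up on the terminal carbon, and H4 ends up on the carbon that bears the isopropyl group.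

That leaves me with open questions. Is there a stop on the way, or a single passage? How far has each bond got at the saddle point? Which partner gives electrons? How high is the climb, and where does the step end?

I start with the shape of the path. The path runs in one stage. The saddle point is the structure to look at, and the calculation has it with a single imaginary frequency of 650i cm-1. I ask what moves in that mode. Of the stretching of the three forming and breaking bonds in the imaginary mode, C7-H4 makes up 83%.

Now the distances. The optimised structure has 1.74 Å for C9-B4 and 1.71 Å for C7-H4 and 1.27 Å for B4-H4 at the transition state. I need the ends of the path beside these. The breaking bond starts with B4-H4 at 1.20 Å at the reactant end of the path. The new bonds end with C9-B4 at 1.54 Å at the product end of the path and C7-H4 at 1.10 Å.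

Lengths alone leave progress open, so I turn to bond orders. By bond order is meant the Wiberg bond order in the IAO basis, by charge the IAO charge, at B3LYP-D3(BJ)/def2-SVP. In the calculation, C9-B4 stands at 54% of its change in bond order at the transition state. C7-H4 stands at 18% of its change in bond order, and B4-H4 stands at 30% of its change in bond order. Which bond is out in front? C9-B4 is further along than C7-H4 at the transition state, and at the transition state, C9-B4 is further along than B4-H4. Where between reactant and product does this saddle point lie? On average the three forming and breaking bonds stand at 34% of their change in bond order at the transition state, and this is an early transition state.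

Next, the electrons. I begin with the frontier orbitals. The gap from the HOMO of partner A to the LUMO of partner B at B3LYP-D3(BJ)/def2-SVP, 8.1 eV, is smaller than the gap from the HOMO of partner B to the LUMO of partner A at B3LYP-D3(BJ)/def2-SVP, 8.8 eV. Then I take the charge itself: partner A has given up 0.24 e of charge at the transition state. The carbon with the isopropyl group goes from -0.02 e on C7 at the reactant end of the path to 0.13 e on C7 at the transition state.

Now the energy, the last open matter. The level is ωB97M-V/def2-TZVP//B3LYP-D3(BJ)/def2-SVP in the gas phase, the energies are given in electronic energy and a barrier is counted from the separated molecules, unless something else is named. The step has to pass a barrier that comes to 31.8 kcal/mol in electronic energy above the separated molecules at ωB97M-V/def2-TZVP//B3LYP-D3(BJ)/def2-SVP in the gas phase. Where does the step end? The calculation closes it with a -48.9 kcal/mol reaction energy in electronic energy between the separate, relaxed molecules of the two sides at ωB97M-V/def2-TZVP//B3LYP-D3(BJ)/def2-SVP in the gas phase.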